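Question: how does `C[N+:6](C)([O-:3])[CH2:2][CH2:1]C#N` fall apart into `CN(C)O` and `C=CC#N`, and what does the step cost?

Read the drawn structures. N6 carries two methyl groups, the oxide oxygen O3 and the methylene carbon C2. C2 is joined to C1, and C1 bears the cyano group and the hydrogen H1. In the labelled form the step is `C[N+:6](C)([O-:3])[CH2:2][CH2:1]C#N>>C[N:6](C)[OH:3].N#C[CH:1]=[CH2:2]`. H1-O3 forms, H1-C1 breaks, C2-N6 breaks, and C1-C2 rises to a double bond. The reacting atoms H1, C1, C2, N6 and O3 close a ring of five atoms at the transition state.

What would one expect from the structures alone? The forecaster reasoned that the cyano group on C1 should stabilise negative charge there and make H1 acidic, so that the hydrogen transfer should come easily. It expected the hydrogen to sit roughly midway between carbon and oxygen, somewhat closer to oxygen, and it expected the new bond to oxygen to be further along in bond order than the breaking bond to carbon. It also thought that the cyano group, conjugated with the incipient double bond, should bring the barrier below that of an ordinary amine oxide elimination.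

Now the geometry of the saddle point, which shows H1-O3 at 1.16 Å and H1-C1 at 1.49 Å and C2-N6 at 1.71 Å at the transition state. On the new bond, the forecast of 1.25 Å for H1-O3 came out 0.09 Å too long, which counts as a hit. On the breaking one, the forecast of 1.35 Å for H1-C1 came out 0.14 Å too short, which counts as a hit.

How far has each bond come? For this question the bond orders are of Wiberg's kind, in the IAO basis and the charges are IAO charges, at B3LYP-D3(BJ)/def2-SVP. At this level H1-O3 has covered 59% of the way to its product bond order at the transition state, and H1-C1 has covered 60% of the way to its product bond order. On which of the two is further, the blind forecast that H1-O3 would be further along than H1-C1 at the transition state does not hold: at the transition state H1-C1 and H1-O3 are about equally far along. The bond to nitrogen is a separate matter: C2-N6 has covered 25% of the way to its product bond order at the transition state. As for the sequence, along the path H1-C1 changes before C2-N6.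

Only now the cost. For the energies, the level is B3LYP-D3(BJ)/def2-TZVP//B3LYP-D3(BJ)/def2-SVP in the gas phase and the energies are given in electronic energy, unless something else is named; a barrier is counted from the minimum at the reactant end of the path. The calculation gives a barrier of 14.9 kcal/mol, and the step ends with a reaction energy of 1.8 kcal/mol between the minima at the two ends of the path at B3LYP-D3(BJ)/def2-TZVP. On the height, the blind forecast of 23.0 kcal/mol for the barrier at B3LYP-D3(BJ)/def2-TZVP came out 8.1 kcal/mol too high.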